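`C[BH-:3](C)[O+:9]=[C:4](C)CC(F)F`

Begin at the reactant end of the path, with the adduct as drawn and every bond still in its place. The reactant is a single molecule, a borane held on a carbonyl oxygen. B3 carries two methyl groups, H3 and O9, four groups in all, and it is drawn with a formal negative charge. O9 is drawn with a formal positive charge and a double bond to C4. C4 holds a methyl group and a methylene group, and that methylene leads on to a carbon bearing two fluorines. The reaction as drawn is `C[BH-:3](C)[O+:9]=[C:4](C)CC(F)F>>C[B:3](C)[O:9][C@@H:4](C)CC(F)F`.

As drawn, from left to right, this step is a hydride shift from boron to carbon in the Lewis adduct of a borane and a carbonyl compound.

Read the two sides against each other. H3 leaves boron and ends up on carbon: the H3-C4 bond forms and B3-H3 breaks. C4-O9 drops to a single bond. On the right, C4 has four different groups around it: the methyl group, the fluorinated chain, O9 and the former H3. B3 is left with its two methyl groups and O9, three groups in all, and the formal charges are gone. The fluorinated end of the chain is drawn the same on both sides.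

Anyone planning around this step wants to know where the energy peak lies and what it costs. What follows is electronic energy at B3LYP-D3(BJ)/def2-SVP in the gas phase wherever nothing else is named, with each barrier counted from the minimum at the reactant end of the path. Charges are IAO charges and bond orders are Wiberg bond orders in the IAO basis.

Where on the path does the transition state lie? The transition state comes at 16% of the stretch of the path in which the bonds change. How far have the bond changes come at that point? Judged by how far the bond changes have come at the transition state, 13% on average (under 40% early, over 60% late), the transition state is early; the per cent of the stretch says where it lies on the way, which is another measure. How high is that pass? The calculation finds a barrier in electronic energy above the minimum at the reactant end of the path at B3LYP-D3(BJ)/def2-SVP in the gas phase that comes to 12.8 kcal/mol. Beside it stands a barrier in electronic energy above the minimum at the reactant end of the path at ωB97M-V/def2-TZVP//B3LYP-D3(BJ)/def2-SVP in the gas phase that comes to 11.7 kcal/mol. Along the path the bonds change in one stage.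

How do H3-C4 and B3-H3 stand once the path has crossed the transition state? 25% into the stretch of the path in which the bonds change, the electronic energy at B3LYP-D3(BJ)/def2-SVP in the gas phase stands at 12.4 kcal/mol above the minimum at the reactant end of the path; H3-C4 is 1.83 Å long (bond order 0.15), B3-H3 is 1.28 Å long (0.73).

And how do H3-C4 and B3-H3 stand toward the close of that stretch? 96% into that stretch the energy stands at -20.9 kcal/mol; H3-C4 is 1.12 Å long (bond order 0.87), B3-H3 is 1.96 Å long (0.04).

The point at 96% of that stretch is not the path's end: its energy stands 21.0 kcal/mol above the minimum at the product end of the path. The step comes with a reaction energy of -41.9 kcal/mol in electronic energy between the minima at the two ends of the path at B3LYP-D3(BJ)/def2-SVP in the gas phase.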